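Notes on two reactions: the cyclopropyl member, `c1ccc([C:1]([CH:5]=[C:7]=[O:4])=[O:9])cc1.C1CC1[CH:10]=[O:2]>>c1ccc([C:1]2=[CH:5][C:7](=[O:4])[O:2][C@H:10](C3CC3)[O:9]2)cc1`, and the hydrogen member, `c1ccc([C:1]([CH:5]=[C:7]=[O:4])=[O:9])cc1.[CH2:10]=[O:2]>>c1ccc([C:1]2=[CH:5][C:7](=[O:4])[O:2][CH2:10][O:9]2)cc1`.

The pair shown is made of two reactions of a single class: from left to right as drawn, a [4+2] cycloaddition of an alpha-oxoketene with a carbonyl compound to a 1,3-dioxin-4-one each time.

Same in both members: the left-hand side holds the alpha-oxoketene `c1ccc([C:1]([CH:5]=[C:7]=[O:4])=[O:9])cc1`. In it C1 carries the phenyl group and a double bond to O9, and C5 stands between C1 and C7, with a double bond C5-C7. Beside it stands a carbonyl compound with a double bond C10-O2: `[O:2]=[CH:10]C1CC1` in the cyclopropyl member, `[CH2:10]=[O:2]` in the hydrogen member. The right-hand side is one molecule each time: `[O:4]=[C:7]1[CH:5]=[C:1](c2ccccc2)[O:9][C@@H:10](C2CC2)[O:2]1` for the cyclopropyl member, `[O:4]=[C:7]1[CH:5]=[C:1](c2ccccc2)[O:9][CH2:10][O:2]1` for the hydrogen member. It contains a six-membered ring. Going round that ring: C1, C5, C7, O2, C10, O9.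

Bonds, told once for both members. Two bonds are new on the right-hand side: O9-C10 and C7-O2. C1-C5 rises to a double bond. O9-C1 drops to a single bond, C5-C7 drops to a single bond, and C10-O2 drops to a single bond. As drawn, no pair of bonded atoms comes apart.

The one changed group sits on C10, an atom whose bonds change. In the cyclopropyl member, C10 bears a cyclopropyl group and a hydrogen, on the left as the carbonyl carbon and on the right as the ring carbon between O2 and O9. In the hydrogen member, a hydrogen takes that position on both sides, so C10 bears two hydrogens.

Two reaction energies within 1.0 kcal/mol of each other are too close to call; otherwise the more negative one is named as the lower; what is compared throughout is the electronic reaction energy in the gas phase; the four numbers rest on the structures optimised at B3LYP-D3(BJ)/def2-SVP; a reaction energy is, for both members, the difference between the separate, relaxed molecules of the two sides, left-hand side subtracted from right-hand side.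

The reaction energies at B3LYP/def2-SVP are -25.4 kcal/mol (the cyclopropyl member) and -32.8 kcal/mol (the hydrogen member), so that the hydrogen member lies 7.4 kcal/mol lower.

Taken at B3LYP-D3(BJ)/def2-SVP, the reaction energy is -30.6 kcal/mol in the cyclopropyl member's case and -36.9 kcal/mol in the hydrogen member's; the hydrogen member's reaction energy is the lower of the two, by 6.3 kcal/mol.

On paper, the hydrogen member's reaction forwards and the cyclopropyl member's backwards add up to an exchange, whose energy is the hydrogen member's reaction energy less the cyclopropyl member's.

Between B3LYP/def2-SVP and B3LYP-D3(BJ)/def2-SVP the shifts in reaction energy are -5.2 kcal/mol for the cyclopropyl member, -4.1 kcal/mol for the hydrogen member; the difference reads -7.4 kcal/mol at B3LYP/def2-SVP and -6.3 kcal/mol at B3LYP-D3(BJ)/def2-SVP and so changes by 1.1 kcal/mol.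

For 824 pairs from 468 reactions of the class, one reaction energy shifts by 5.6 kcal/mol and a pair's difference by 0.5 kcal/mol (median sizes); in eight pairs out of ten the difference changes by 1.1 kcal/mol at most; of 568 pairs with a lower member at B3LYP/def2-SVP, that member is still the lower at B3LYP-D3(BJ)/def2-SVP in 499, the other one in 1, and the call is too close in 68; this pair is part of that count.

Looking ahead to the next pair of this class, take the difference as it stands at B3LYP/def2-SVP and use that value at B3LYP-D3(BJ)/def2-SVP: eight pairs out of ten stay within 1.1 kcal/mol; the ranking is kept in 499 of 568 ranked pairs; single reaction energies are shifted at least twice as much, 5.6 kcal/mol against 0.5 kcal/mol in the median; agreement between the two settings is counted; the accuracy of either level is a separate matter.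

The rule, applied to this pair, misses by 1.1 kcal/mol, within the 1.1 kcal/mol allowed; and the hydrogen member keeps the lower reaction energy from B3LYP/def2-SVP to B3LYP-D3(BJ)/def2-SVP.

How often such an estimate holds was counted on some computed cases of the class; for further cases it may hold less often.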